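`CC(C)(C)[N+:2]([B-:3](Cl)(Cl)[CH2:5][CH:7]=[CH2:6])=[CH2:9]>>CC(C)(C)[N:2]([B:3](Cl)Cl)[CH2:9][CH2:6][CH:7]=[CH2:5]`

`COC(=O)C[N+:2]([B-:3](Cl)(Cl)[CH2:5][CH:7]=[CH2:6])=[CH2:9]>>COC(=O)C[N:2]([B:3](Cl)Cl)[CH2:9][CH2:6][CH:7]=[CH2:5]`

One class holds both reactions shown: taken from left to right as drawn, either one is a transfer of the allyl group from boron to the imine carbon within the adduct of an allylborane with an imine, over a ring of six, giving an aminoborane.

One group differs between the two structures: the substituent on N2, a tert-butyl group in the tert-butyl member and a (methoxycarbonyl)methyl group in the (methoxycarbonyl)methyl member. The rest of the drawing is shared, so the bond changes need telling only once. Left-hand side, both members: the adduct. N2 has a formal positive charge and a double bond to the methylene carbon C9. B3 has a formal negative charge, two chlorines and the allyl chain, bound through C5, with its double bond between C7 and C6. Right-hand side, both members: the aminoborane, with no formal charges. Here B3 is three-coordinate, and a four-carbon chain runs from N2 through C9, C6 and C7 to C5. New on the right: the C6-C9 bond. Gone: the C5-B3 bond. C7-C5 rises to a double bond. C6-C7 drops to a single bond, and so does N2-C9. Position of the changed group, same on both sides: directly on N2, an atom with a changing bond, and one bond away from C9. In the (methoxycarbonyl)methyl member, a methylene carbon is the atom on N2, and the ester group lies further off, on that methylene carbon.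

Lower means more negative or less positive, and a lower member is named only where the two differ by more than 1.0 kcal/mol; a reaction energy is, for both members, the difference between the reactant and the product, each at its lowest located minimum, left-hand side subtracted from right-hand side; neither the kind of energy nor the medium changes: each number is an electronic reaction energy in the gas phase; at neither level is a structure relaxed again: reactants and products stand as optimised at B3LYP-D3(BJ)/def2-SVP.

At B3LYP/def2-SVP, -20.2 kcal/mol is computed as the reaction energy of the tert-butyl member, -24.7 kcal/mol as that of the (methoxycarbonyl)methyl member, so that the (methoxycarbonyl)methyl member lies 4.5 kcal/mol lower.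

Taken at B3LYP-D3(BJ)/def2-SVP, the reaction energy is -19.5 kcal/mol in the tert-butyl member's case and -24.5 kcal/mol in the (methoxycarbonyl)methyl member's; the two differ by 5.0 kcal/mol, with the (methoxycarbonyl)methyl member the lower.

The (methoxycarbonyl)methyl member's reaction energy less the tert-butyl member's equals the energy of an exchange on paper, in which the (methoxycarbonyl)methyl member's reaction runs forwards and the tert-butyl member's backwards.

The shifts from B3LYP/def2-SVP to B3LYP-D3(BJ)/def2-SVP are +0.7 kcal/mol (the tert-butyl member) and +0.2 kcal/mol (the (methoxycarbonyl)methyl member); the difference was -4.5 kcal/mol and becomes -5.0 kcal/mol: a change of 0.5 kcal/mol.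

For 182 counted pairs from 134 reactions of the class, 0.6 kcal/mol is the median size of a difference's change, 0.6 kcal/mol that of a reaction energy's shift; in eight pairs out of ten the change is 1.5 kcal/mol or less; 123 pairs can be ranked at B3LYP/def2-SVP, and at B3LYP-D3(BJ)/def2-SVP the ranking is unchanged in 85, reversed in 3 and lost, as too close, in 35; the pairs counted for the class include this pair.

If a pair is a new one of this class, the difference at B3LYP/def2-SVP is kept as the estimate at B3LYP-D3(BJ)/def2-SVP, with 1.5 kcal/mol either way covering eight cases out of ten; the ranking is kept in 85 of 123 ranked pairs; here the difference is no steadier than a single reaction energy, whose median shift is 0.6 kcal/mol against 0.6 kcal/mol; the accuracy of either level is not what these counts test.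

Held against that rule, this pair's difference changes by 0.5 kcal/mol, within the rule's 1.5 kcal/mol; and the (methoxycarbonyl)methyl member keeps the lower reaction energy from B3LYP/def2-SVP to B3LYP-D3(BJ)/def2-SVP.

How often such an estimate holds was counted on some computed cases of the class; for further cases it may hold less often.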